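What could the forecaster see, and what was hidden from it? It had the drawn reaction, `N[C@H:1]([C:3]#[N:9])[CH2:4][CH2:8]O>>O[CH:8]=[CH2:4].N[CH:1]=[C:3]=[NH:9]`, the list of bonds that change, and the question asked. It had no length, no bond order and no energy from any calculation.

What do the structures themselves say? The reactant `[N:9]#[C:3][C@@H:1](N)[CH2:4][CH2:8]O` carries a cyano group and an amino group on C1, and a hydroxyl group on C8. H8 has to leave C8 and arrive at the nitrogen of the cyano group: C8-H8 breaks and N9-H8 forms. C1-C4 breaks as well, so the molecule falls into two fragments, `C=CO` and `N=C=CN`. The reacting atoms close a ring of six at the transition state.

How did the forecaster get from there to a barrier? The forecaster reasoned that the hydroxyl group on C8 would weaken the bond to H8 and would ease the hydrogen transfer. It expected the amino group on C1 to help the fragmentation along as C1-C4 lengthens. Against this, the forecaster argued that the cyano nitrogen should be a poor acceptor for hydrogen. It thought that the cyano group would have to bend out of line to reach H8. The forecaster held that the cumulated product would be costly to make, and that the two substituents should take only a small amount off the barrier of an unassisted fragmentation of this type.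

And the geometry? The forecaster expected a balanced saddle point, with C1-C4 stretched and C8-H8 lengthened together. It reasoned that the cost of the products would push the saddle toward them, but that the cyclic arrangement would keep the bond changes even. The place it guessed for the transition state was therefore the middle of the path.

What has to be known first is where the atoms stand. The calculation starts from C8-H8 at 1.11 Å at the reactant end of the path and C1-C4 at 1.54 Å. At the saddle point it gives N9-H8 at 1.21 Å and C8-H8 at 1.49 Å and C1-C4 at 2.25 Å at the transition state.

How far have the bonds changed there? A convention is needed before that can be answered: the charges are IAO charges and the bond orders are of Wiberg's kind, in the IAO basis, at B3LYP-D3(BJ)/def2-SVP. By that count, the three forming and breaking bonds have made 63% of their change in bond order on average at the transition state. The calculation also finds that C1-C4 and C8-H8 are about equally far along at the transition state, and it gives a synchronicity of 0.99 at the transition state. As for the course of the reaction, the path runs in one stage.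

How high is the climb? Here too a convention comes before the number: what follows is electronic energy at M06-2X/def2-TZVP on geometries from B3LYP-D3(BJ)/def2-SVP in the gas phase wherever nothing else is named, with each barrier counted from the minimum at the reactant end of the path. The calculation gives a barrier of 73.1 kcal/mol in electronic energy above the minimum at the reactant end of the path at M06-2X/def2-TZVP//B3LYP-D3(BJ)/def2-SVP in the gas phase. Does the choice of method move this figure? On this one geometry the barrier in electronic energy above the minimum at the reactant end of the path in the gas phase comes to 65.5 kcal/mol at B3LYP-D3(BJ)/def2-SVP, 74.3 kcal/mol at ωB97M-V/def2-TZVP and 73.1 kcal/mol at M06-2X/def2-TZVP. For the far end of the path the calculation gives a reaction energy of 44.8 kcal/mol in electronic energy between the minima at the two ends of the path at M06-2X/def2-TZVP//B3LYP-D3(BJ)/def2-SVP in the gas phase.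

Now each guess can be held against its number. On the hydrogen leaving its carbon: the blind forecast of 1.38 Å for C8-H8 at the transition state came out 0.11 Å too short, which counts as a hit. On the carbon-carbon bond that parts the fragments: the forecast of 2.15 Å for C1-C4 came out 0.10 Å too short, which counts as a hit. On the place of the saddle along the path: the blind forecast that the transition state would be central does not hold: this is a late transition state. On the height: the blind forecast of 58.0 kcal/mol for the barrier in electronic energy above the minimum at the reactant end of the path at M06-2X/def2-TZVP//B3LYP-D3(BJ)/def2-SVP in the gas phase came out 15.1 kcal/mol too low.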